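`C[C:5]#[N+:7][C-:8](Cl)[CH:1]=[CH2:4]>>C[C:5]1=[N:7][C:8](Cl)=[CH:1][CH2:4]1`

`CO[C-:8]([CH:1]=[CH2:4])[N+:7]#[C:5]C>>CO[C:8]1=[CH:1][CH2:4][C:5](C)=[N:7]1`

Taken from left to right as drawn, the one reaction is a 1,5-electrocyclisation of a C-vinyl nitrile ylide and so is the other.

Both the chloro member and the methoxy member have an open-chain nitrile ylide on the left-hand side, with a formal positive charge on N7 and a formal negative charge on C8. In each, C5 is triple-bonded to N7, and C8 carries a vinyl group made up of C1 and C4. The right-hand side of each reaction is a neutral five-membered ring. The new bond is C5-C4, which closes that ring. C1-C4 drops to a single bond and C8-C1 rises to a double bond. The carbon-nitrogen triple bond is gone, a double bond joins the same two atoms on the right-hand side, and both formal charges are gone. The one group changed is the substituent on C8: chlorine in the chloro member, a methoxy group bound through its oxygen in the methoxy member. On both sides it sits on C8, an atom whose bond to C1 changes; C5 and C4, the two ends of the new bond, do not carry it. In the ring, C8 stands between N7 and C1.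

The four reaction energies are computed at B3LYP-D3(BJ)/def2-SVP for the gas phase; which member has the lower, that is the more negative, reaction energy is said only for differences above 1.0 kcal/mol; the same structures, optimised at B3LYP-D3(BJ)/def2-SVP, are used for both kinds of energy, and the harmonic frequencies come from that level; a reaction energy is, for both members, the difference between the reactant and the product, each at its lowest located minimum, left-hand side subtracted from right-hand side; the conditions behind a free energy are an ideal gas at 1 atm for each molecule, and 298.15 K.

For the reaction energy in electronic energy the calculation returns -41.9 kcal/mol for the chloro member and -45.8 kcal/mol for the methoxy member: a difference of 3.9 kcal/mol, and the methoxy member lies lower.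

The reaction energies in free energy are -38.6 kcal/mol (the chloro member) and -41.8 kcal/mol (the methoxy member); the two differ by 3.2 kcal/mol, with the methoxy member the lower.

On paper, the methoxy member's reaction forwards and the chloro member's backwards add up to an exchange, whose energy is the methoxy member's reaction energy less the chloro member's.

The chloro member's reaction energy shifts by +3.3 kcal/mol between electronic energy and free energy; the methoxy member's shifts by +4.0 kcal/mol: the difference goes from -3.9 kcal/mol to -3.2 kcal/mol, a change of 0.7 kcal/mol.

Within the class (112 counted pairs from 98 reactions), 0.6 kcal/mol is the median size of a difference's change, 3.9 kcal/mol that of a reaction energy's shift; in eight pairs out of ten the change is 1.1 kcal/mol or less; of 81 pairs with a lower member in electronic energy, that member is still the lower in free energy in 78, the other one in none, and the call is too close in 3; this pair was itself counted.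

If the pair is a new one of this class, the difference in free energy can be put equal to the one in electronic energy, a rule that is off by 1.1 kcal/mol or less eight times out of ten; in 78 of the 81 ranked pairs the lower member stays the same; the 0.6 kcal/mol of a difference compares with 3.9 kcal/mol for a reaction energy on its own: at least double; whether the harmonic treatment is right in itself, these counts do not say.

Held against that rule, this pair's difference changes by 0.7 kcal/mol, within the rule's 1.1 kcal/mol; and the methoxy member keeps the lower reaction energy from electronic energy to free energy.

How often such an estimate holds was counted on some computed cases of the class; for further cases it may hold less often.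

B3LYP-D3(BJ)/def2-SVP puts the electronic reaction energies too high: on the same geometries ωB97M-V/def2-TZVP gives -52.0 kcal/mol for the chloro member and -54.4 kcal/mol for the methoxy member.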